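`Cl[C:7]1=[CH:2][CH:1]=[CH:9]C1.N#C[C:3]#[CH:5]`

Which bonds at C7, C9, C3 and C5 have to be made, and which have to be broken, can be read from the drawn reaction, `Cl[C:7]1=[CH:2][CH:1]=[CH:9]C1.N#C[C:3]#[CH:5]>>N#C[C:3]1=[CH:5][C@:7]2(Cl)C[C@H:9]1[CH:1]=[CH:2]2`. As drawn, from left to right, this step is a Diels-Alder reaction with an alkyne as the dienophile. The diene, `Cl[C:7]1=[CH:2][CH:1]=[CH:9]C1`, is a five-membered carbocycle. C7-C2 and C1-C9 are its two double bonds, C2-C1 is the single bond that links them, and an unlabelled methylene carbon closes the ring between C7 and C9. Chlorine stands on C7, one end of the diene, while C9, the other end, bears hydrogen, as do C2 and C1. The dienophile, `[CH:5]#[C:3]C#N`, is a terminal alkyne with C5-C3 as its triple bond: C5 bears hydrogen and C3 bears a cyano group.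

Reading the labels across the arrow, two bonds form, C7-C5 and C9-C3, and none of the drawn bonds breaks. The hydrogen-bearing alkyne carbon C5 joins the chlorine-bearing C7, and the cyano-bearing C3 joins C9. Within the diene, C7-C2 drops to a single bond, C1-C9 drops to a single bond, and C2-C1 rises to a double bond. In the dienophile, C5-C3 drops to a double bond. At the saddle point, the reacting atoms C7, C2, C1, C9, C3 and C5 form a ring of six atoms. The product, `N#C[C:3]1=[CH:5][C@@:7]2(Cl)[CH:2]=[CH:1][C@@H:9]1C2`, is bicyclic, with the methylene carbon as a one-atom bridge between C7 and C9. C7 keeps its chlorine and C9 its hydrogen, each now a bridgehead atom with four single bonds, and the cyano group stands on the new ring double bond at C3. The structure as drawn carries defined configurations at C7 and C9.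

The geometries come from B3LYP-D3(BJ)/def2-SVP; the barriers, electronic energies in the gas phase, count from the separated molecules. The barrier of this step: 10.8 kcal/mol at B3LYP-D3(BJ)/def2-SVP; 16.1 kcal/mol at ωB97M-V/def2-TZVP; the move, +5.3 kcal/mol. Over 78 steps of the class, computed alike, that change has a median of +5.5 kcal/mol; its middle eight tenths run from +3.9 kcal/mol to +7.8 kcal/mol: this step lies inside that span. What to allow for on a next step of this class computed alike: 2.3 kcal/mol around the barrier at B3LYP-D3(BJ)/def2-SVP with the class's median added, as in eight of ten or more of these steps. For this step too the sum came within the allowance: 16.3 kcal/mol, 0.2 kcal/mol from its barrier at ωB97M-V/def2-TZVP; with nothing added the two barriers lie 5.3 kcal/mol apart; this step is one of the 78 steps counted.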